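In `CCCC(=O)[N:2]=[S@:3](C)[CH2:5][CH:7]=[CH2:1]>>CCCC(=O)[N:2]([CH2:1][CH:7]=[CH2:5])[S:3]C` one bond has to be made, C1-N2, and one has to be broken, C5-S3. As drawn, from left to right, this step is a [2,3] rearrangement of an allyl sulfilimine to an N-allyl sulfenamide.

What else changes between the drawn structures? N2 carries the butanoyl group and is doubly bonded to S3, which holds a methyl group and the allyl chain through C5. C1 is the terminal carbon of that chain. In the drawn product C7-C5 rises to a double bond, and C1-C7 and N2-S3 each drop to a single bond. N2 now holds C1, S3 and the acyl group, and S3 keeps its methyl group.

On which structures do the energies rest? The saddle point and the minima on both sides were optimised at B3LYP-D3(BJ)/def2-SVP in gas phase, and every other level is a single point on those geometries. What follows is electronic energy at B3LYP-D3(BJ)/def2-SVP in the gas phase wherever nothing else is named, with each barrier counted from the reactant at its lowest located minimum.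

What does leaving the geometry's own level do to the barrier? Take a change of basis set alone: set against B3LYP-D3(BJ)/def2-SVP, B3LYP-D3(BJ)/6-31G(d)//B3LYP-D3(BJ)/def2-SVP moves the barrier, counted from the reactant at its lowest located minimum, by 1.0 kcal/mol, which counts as about the same, both in electronic energy in the gas phase. A change of functional on the same basis set comes next: set against B3LYP-D3(BJ)/def2-SVP, PBE0-D3(BJ)/def2-SVP//B3LYP-D3(BJ)/def2-SVP raises the barrier, counted from the reactant at its lowest located minimum, by 3.0 kcal/mol, both in electronic energy in the gas phase. Now that functional stays and the basis set changes: set against B3LYP-D3(BJ)/def2-SVP, PBE0-D3(BJ)/def2-TZVP//B3LYP-D3(BJ)/def2-SVP raises the barrier, counted from the reactant at its lowest located minimum, by 6.8 kcal/mol, both in electronic energy in the gas phase. Two further functionals remain, each on that same basis set. For the one, set against B3LYP-D3(BJ)/def2-SVP, M06-2X/def2-TZVP//B3LYP-D3(BJ)/def2-SVP raises the barrier, counted from the reactant at its lowest located minimum, by 8.7 kcal/mol, both in electronic energy in the gas phase. For the other, set against B3LYP-D3(BJ)/def2-SVP, ωB97X-D/def2-TZVP//B3LYP-D3(BJ)/def2-SVP raises the barrier, counted from the reactant at its lowest located minimum, by 9.8 kcal/mol, both in electronic energy in the gas phase.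

How high is the barrier at each level? The starting value is a 14.4 kcal/mol barrier in electronic energy above the reactant at its lowest located minimum at B3LYP-D3(BJ)/def2-SVP in the gas phase. Beside it stands a 15.4 kcal/mol barrier in electronic energy above the reactant at its lowest located minimum at B3LYP-D3(BJ)/6-31G(d)//B3LYP-D3(BJ)/def2-SVP in the gas phase. Next comes a 17.4 kcal/mol barrier in electronic energy above the reactant at its lowest located minimum at PBE0-D3(BJ)/def2-SVP//B3LYP-D3(BJ)/def2-SVP in the gas phase. Then there is a 21.2 kcal/mol barrier in electronic energy above the reactant at its lowest located minimum at PBE0-D3(BJ)/def2-TZVP//B3LYP-D3(BJ)/def2-SVP in the gas phase. The remaining two are a 23.1 kcal/mol barrier in electronic energy above the reactant at its lowest located minimum at M06-2X/def2-TZVP//B3LYP-D3(BJ)/def2-SVP in the gas phase and a 24.2 kcal/mol barrier in electronic energy above the reactant at its lowest located minimum at ωB97X-D/def2-TZVP//B3LYP-D3(BJ)/def2-SVP in the gas phase.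

And the two ends of the path, the sulfenamide against the sulfilimine? The same order of levels begins with a reaction energy in electronic energy between the separate, relaxed molecules of the two sides at B3LYP-D3(BJ)/def2-SVP in the gas phase that comes to -27.1 kcal/mol and a reaction energy in electronic energy between the separate, relaxed molecules of the two sides at B3LYP-D3(BJ)/6-31G(d)//B3LYP-D3(BJ)/def2-SVP in the gas phase that comes to -24.7 kcal/mol. Then come a reaction energy in electronic energy between the separate, relaxed molecules of the two sides at PBE0-D3(BJ)/def2-SVP//B3LYP-D3(BJ)/def2-SVP in the gas phase that comes to -26.9 kcal/mol and a reaction energy in electronic energy between the separate, relaxed molecules of the two sides at PBE0-D3(BJ)/def2-TZVP//B3LYP-D3(BJ)/def2-SVP in the gas phase that comes to -17.8 kcal/mol. The sequence closes with a reaction energy in electronic energy between the separate, relaxed molecules of the two sides at M06-2X/def2-TZVP//B3LYP-D3(BJ)/def2-SVP in the gas phase that comes to -21.0 kcal/mol and a reaction energy in electronic energy between the separate, relaxed molecules of the two sides at ωB97X-D/def2-TZVP//B3LYP-D3(BJ)/def2-SVP in the gas phase that comes to -20.0 kcal/mol.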